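`c1ccc([C:3]2=[N:1][C@@H:8](c3ncco3)[CH2:5]2)cc1`

The question is what becomes of the bonds C5-C8, C5-C3, N1-C8 and C3-N1 across `c1ccc([C:3]2=[N:1][C@@H:8](c3ncco3)[CH2:5]2)cc1>>c1ccc([C:3](/[N:1]=[CH:8]\c2ncco2)=[CH2:5])cc1`, and how high the barrier of this step is.

The step drawn here, read from left to right, is a four-electron ring opening of a 1-azetine.

The reactant holds a four-membered ring, made up of C3, N1, C8 and C5 in that sequence around the ring. As drawn, C3 and N1 are joined by a double bond, while N1-C8, C5-C8 and C5-C3 are single bonds. C3 is the imine carbon: beyond its two ring bonds it bears a phenyl ring. N1 bears nothing beyond its two ring bonds. C5 is a methylene carbon with two hydrogens. C8 bears one hydrogen and an oxazole ring, attached through the ring carbon that lies between the oxazole nitrogen and the oxazole oxygen, and C8 is the one stereocentre of the molecule. Reactant and product are isomers, neutral on both sides, and the phenyl and oxazole rings stay as drawn throughout.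

C5-C8 breaks, and the four-membered ring opens. C5-C3 rises to a double bond, N1-C8 rises to a double bond, and C3-N1 drops to a single bond. The product is thus an open chain running C5, C3, N1, C8, with a double bond at each end and a single bond in the middle. C5 is now a terminal methylene carbon, C3 carries the phenyl ring, and C8 carries its hydrogen and the oxazole ring as a stereocentre no longer. As drawn, C3 and the oxazole ring stand cis across the new double bond at C8.

Counted from the reactant at its lowest located minimum: electronic energies, gas phase, geometries from B3LYP-D3(BJ)/def2-SVP throughout.

33.8 kcal/mol at B3LYP-D3(BJ)/def2-SVP, 38.7 kcal/mol at ωB97M-V/def2-TZVP: this step's barrier moves by +4.9 kcal/mol between the two.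

Over 328 steps of the class, computed alike, that change has a median of +3.7 kcal/mol; its middle eight tenths run from +2.7 kcal/mol to +5.3 kcal/mol: this step lies inside that span.

What to allow for on a next step of this class computed alike: 1.6 kcal/mol around the barrier at B3LYP-D3(BJ)/def2-SVP with the class's median added, as in eight of ten or more of these steps.

This step's own sum, 37.5 kcal/mol, misses its barrier at ωB97M-V/def2-TZVP by 1.2 kcal/mol: within the allowance.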